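Notes to self on the ring closure of `[CH2:8]=[CH:3]/[CH:5]=[C:1](\[CH:7]=[CH2:4])C(=O)N(C)C` to `CN(C)C(=O)[C:1]1=[CH:7][CH2:4][CH2:8][CH:3]=[CH:5]1`. Start with what sits where. C1 carries the dimethylamide group through its carbonyl carbon, and C1 is an inner carbon of the chain that runs C4, C7, C1, C5, C3, C8. The two ends, C4 and C8, are plain methylene ends with nothing else on them. C7, C5 and C3 each bear one hydrogen. As drawn, C8-C4 forms and closes a six-membered ring. C3-C5 rises to a double bond and C1-C7 rises to a double bond. C8-C3 drops to a single bond, C5-C1 drops to a single bond, C7-C4 drops to a single bond. No bond breaks.

What would one expect from the structures alone? The forecaster reasoned that the chain ends would have to be brought close, at a cost in conformational energy and in conjugation. The forecaster thought that the amide stays conjugated on both sides, so it should tip the balance neither way. A carbonyl group at an inner position was expected to shift the barrier only mildly, to somewhat below that of the bare parent chain. For the reaction energy the forecaster argued that trading a pi bond for a sigma bond should pay, and that the loss of conjugation would take some of it back.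

Now the convention: what follows is electronic energy at ωB97M-V/def2-TZVP on geometries from B3LYP-D3(BJ)/def2-SVP in the gas phase wherever nothing else is named, with each barrier counted from the reactant at its lowest located minimum. For the climb to the saddle point the calculation finds a 28.5 kcal/mol barrier in electronic energy above the reactant at its lowest located minimum at ωB97M-V/def2-TZVP//B3LYP-D3(BJ)/def2-SVP in the gas phase. On the barrier, the blind forecast of 29.0 kcal/mol for the barrier in electronic energy above the reactant at its lowest located minimum at ωB97M-V/def2-TZVP//B3LYP-D3(BJ)/def2-SVP in the gas phase lies 0.5 kcal/mol over the calculated value and counts as a hit. The blind forecast of -18.0 kcal/mol for the reaction energy in electronic energy between the separate, relaxed molecules of the two sides at ωB97M-V/def2-TZVP//B3LYP-D3(BJ)/def2-SVP in the gas phase lies 2.7 kcal/mol over the calculated value.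

Next, the other ways to quote the same saddle point. Zero-point energy is the vibrational energy that a molecule keeps even in its lowest vibrational state. With that term included, going from electronic energy to electronic energy with zero-point energy at B3LYP-D3(BJ)/def2-SVP in the gas phase moves the barrier, counted from the reactant at its lowest located minimum, by 0.1 kcal/mol, which counts as about the same. Moving on to enthalpy gives a 27.6 kcal/mol barrier in enthalpy above the reactant at its lowest located minimum at ωB97M-V/def2-TZVP//B3LYP-D3(BJ)/def2-SVP in the gas phase. For the harmonic free energy, going from electronic energy to free energy (harmonic, 1 atm) at B3LYP-D3(BJ)/def2-SVP in the gas phase moves the barrier, counted from the reactant at its lowest located minimum, by 0.8 kcal/mol, which counts as about the same. With the low modes treated after Grimme one gets a 29.3 kcal/mol barrier in free energy (low modes after Grimme, 1 atm) above the reactant at its lowest located minimum at ωB97M-V/def2-TZVP//B3LYP-D3(BJ)/def2-SVP in the gas phase. Changing the standard state leaves a 29.3 kcal/mol barrier in free energy (low modes after Grimme, 1 M) above the reactant at its lowest located minimum at ωB97M-V/def2-TZVP//B3LYP-D3(BJ)/def2-SVP in the gas phase.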